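What the forecaster could see was the drawing: the structures, the bonds that change and the question put to it. What it could not see was any number of the calculation.

The reaction as drawn is `c1cc([C:6](=[CH2:4])/[CH:10]=[CH:8]\[CH:2]=[CH:1]/[CH3:5])co1>>c1cc(/[C:6]([CH3:4])=[CH:10]/[CH:8]=[CH:2]\[CH:1]=[CH2:5])co1`. The left-hand molecule carries a five-membered ring with one oxygen. That ring hangs on C6, and C6 stands inside an open carbon chain. Read along the chain, the atoms run C4, C6, C10, C8, C2, C1, C5. On the left, C4 is a methylene end joined to C6 by a double bond, C10 and C8 share a second double bond, C2 and C1 share a third, and C5 is a methyl carbon. On the right, C4 is the methyl carbon and C5 the methylene end. H5 is the atom that moves: the H5-C5 bond breaks and the H5-C4 bond forms. In the same step C5-C1, C2-C8 and C10-C6 each rise to a double bond, and C1-C2, C8-C10 and C6-C4 each drop to a single bond.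

The step drawn here, read from left to right, is a [1,7]-sigmatropic hydrogen shift.

The forecaster reasoned that the chain must curl into a coil before H5 can bridge its two ends. It thought that this coiling would add to the barrier. It also judged that the closed loop of electrons around the moving hydrogen would be well stabilized. The ring on C6 was expected to spread out some of the charge or radical character on the chain (a mistaken premise, since resonance puts such character on C4, C10, C2 and C5, not on C6 or the ring) and to lower the barrier a little. The forecaster inferred its figure for the barrier from these points.

The forecaster judged that the two sides would lie close in energy, since the count of substituted double bonds should hardly change. It assumed that H5 would travel between two carbons of much the same type. It concluded that the transfer should be close to symmetric and that the transition state should be central. H5 would then sit roughly midway between C5 and C4. The two partial bonds should come out close in length, and the H5-C5 bond should stay slightly shorter than the H5-C4 bond.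

Now the calculation takes over. Energies are given in electronic energy at ωB97M-V/def2-TZVP//B3LYP-D3(BJ)/def2-SVP in the gas phase, unless something else is named, and a barrier is counted from the reactant at its lowest located minimum. The saddle point linking the two sides has a single imaginary frequency of 1457i cm-1. The path has a single stage. Between the two sides stands a reaction energy in electronic energy between the separate, relaxed molecules of the two sides at ωB97M-V/def2-TZVP//B3LYP-D3(BJ)/def2-SVP in the gas phase that comes to -3.1 kcal/mol. The climb itself comes out as a barrier of 26.0 kcal/mol in electronic energy above the reactant at its lowest located minimum at ωB97M-V/def2-TZVP//B3LYP-D3(BJ)/def2-SVP in the gas phase. The blind forecast of 23.0 kcal/mol for the barrier in electronic energy above the reactant at its lowest located minimum at ωB97M-V/def2-TZVP//B3LYP-D3(BJ)/def2-SVP in the gas phase lies 3.0 kcal/mol under the calculated value.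

Next, the two bonds at the moving hydrogen. The bond that breaks starts out as H5-C5 at 1.11 Å at the reactant end of the path. Next comes H5-C5 at 1.37 Å at the transition state. The forecast of 1.40 Å for H5-C5 is 0.03 Å longer than the calculated value and counts as a hit.

On the other side of the hydrogen, the optimised structure has H5-C4 at 1.37 Å. The forecast of 1.42 Å for H5-C4 is 0.05 Å longer than the calculated value and counts as a hit. The same bond ends up as H5-C4 at 1.11 Å at the product end of the path. Of the stretching of the two forming and breaking bonds in the imaginary mode, H5-C4 makes up 51%, and of the stretching of the two forming and breaking bonds in the imaginary mode, H5-C5 makes up 49%.

The electrons come next. Charges are IAO charges and bond orders are Wiberg bond orders in the IAO basis, at B3LYP-D3(BJ)/def2-SVP. The two bonds at the hydrogen show H5-C5 with a bond order of 0.46 at the transition state and H5-C4 with a bond order of 0.45. The chain bonds that end up double show C5-C1 with a bond order of 1.35, C2-C8 with a bond order of 1.39 and C10-C6 with a bond order of 1.36. The chain bonds that end up single show C1-C2 with a bond order of 1.47, C8-C10 with a bond order of 1.46 and C6-C4 with a bond order of 1.33.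

The charges can be read in pairs. The migrating atom shows H5 with a charge of 0.14 e at the reactant end of the path and H5 with a charge of 0.16 e at the transition state. The carbon it leaves shows C5 with a charge of -0.39 e at the reactant end of the path and C5 with a charge of -0.34 e at the transition state. The carbon it reaches shows C4 with a charge of -0.29 e at the reactant end of the path and C4 with a charge of -0.33 e at the transition state.

That leaves the question of how far the step has come at its top. H5-C5 stands at 52% of its change in bond order, and H5-C4 stands at 48% of its change in bond order. The two forming and breaking bonds have made 50% of their change in bond order on average. The blind forecast that the transition state would be central holds: the saddle point is central.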